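Read from `O=[C:1]=[CH:8]Br.O=[C:7]=[CH:2]Br>>O=[C:1]1[C@@H:8](Br)[C:7](=O)[C@@H:2]1Br`, the bonds to be made are C8-C7 and C1-C2, and the bonds that give up a bond order are C8-C1 and C2-C7. As drawn, from left to right, this step is a [2+2] cycloaddition of two ketenes to a cyclobutane-1,3-dione.

Both reactants are one molecule, bromoketene, `O=C=CBr`, drawn twice with different labels. In `O=[C:1]=[CH:8]Br`, C1 is the central ketene carbon, with a double bond to oxygen and a double bond to C8. C8 is the terminal carbon and bears one hydrogen and one bromine. In `O=[C:7]=[CH:2]Br`, C7 is the central ketene carbon, with a double bond to oxygen and a double bond to C2, and C2 bears one hydrogen and one bromine. Each molecule therefore has two adjacent double bonds in a chain of oxygen, carbon and carbon.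

The new bonds run between the two molecules, and each pairs a bromine-bearing carbon with a central ketene carbon. C8-C7 joins the bromine-bearing carbon of one molecule to the central carbon of the other. C1-C2 joins the remaining pair, the central carbon of the one molecule and the bromine-bearing carbon of the other. C8-C1 drops to a single bond, and C2-C7 drops to a single bond. No pair of atoms bonded in the reactants comes apart, both carbon-oxygen double bonds remain as drawn, and every hydrogen and bromine stays on its carbon.

The product `O=[C:7]1[C@H:8](Br)[C:1](=O)[C@H:2]1Br` contains a new four-membered ring of carbon atoms, running C1, C8, C7, C2 and back to C1. Its two carbonyl carbons, C1 and C7, are not bonded to each other. C8 and C2 now each bear a hydrogen, a bromine and two ring bonds, and the drawing specifies a configuration at each.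

B3LYP-D3(BJ)/def2-SVP for energies, geometries and harmonic frequencies alike, ideal gases at 298.15 K and 1 atm each; in this class two molecules meet at the saddle point, and barriers count from the separated molecules. The Gibbs free energy of activation is the electronic barrier plus the changes in zero-point energy and thermal enthalpy, plus the entropy term, which is minus the temperature times the change in entropy. In electronic energy 12.0 kcal/mol, in free energy 24.7 kcal/mol: this reaction's correction comes to +12.7 kcal/mol. The entropy term alone comes to +12.2 kcal/mol: at the saddle point two molecules move as one unit, and free motion has turned into vibration. Over 99 counted reactions of the class: a median of +13.8 kcal/mol, +12.9 kcal/mol to +14.7 kcal/mol for four in five; here it lies under that range. For a further reaction of the class: its electronic barrier plus 13.8 kcal/mol, margin 0.9 kcal/mol: enough in at least four of five counted reactions. For this reaction the sum is 25.8 kcal/mol, the computed barrier 24.7 kcal/mol: a gap of 1.1 kcal/mol, outside the margin.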